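Let us put both pairs on the board and read off what sits where. The hydroxy member is `O[CH:7]=[O:5].C/[N:3]=[CH:8]\N>>C[N:3]1[C@@H:7](O)[O:5][C@@H:8]1N`, the methyl member is `C[CH:7]=[O:5].C/[N:3]=[CH:8]\N>>C[N:3]1[CH:7](C)[O:5][CH:8]1N`. The amidine partner, `C/[N:3]=[CH:8]\N`, is common to both: N3 carries a methyl group, C8 carries an amino group. The carbonyl partner is `O[CH:7]=[O:5]` in one case and `C[CH:7]=[O:5]` in the other. What varies is the group on C7, an atom that itself receives a new bond. Between reactants and product, N3-C7 forms and C8-O5 forms, C7-O5 drops to a single bond and C8-N3 drops to a single bond. The product has a ring of four atoms, and we keep in mind that the varied group sits directly on one of them.

What would one say from the drawings alone? The forecaster reasoned that the barrier should depend mainly on how readily C7 accepts the attack of N3. It thought the methyl group would donate only weakly, so that the carbonyl carbon should remain open to attack. The forecaster argued that the hydroxy group would feed its lone pair into the carbonyl, that this would make C7 a poorer target and O5 a poorer partner for C8 (a mistake as to O5, which such donation in itself makes more nucleophilic), and that a stabilised acid unit would have to be given up. The forecaster expected the methyl member to have the lower barrier, with a definite gap between the two.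

Before any energy goes on the board, the convention: energies are given in electronic energy at B3LYP-D3/TZVP in the gas phase, unless something else is named, and a barrier is counted from the separate reactants, each as the data set optimised it on its own. The energies are the RGD1 data set's own, at B3LYP-D3/TZVP; the set assigned each saddle point to its reaction with a trained classifier and reports no path followed from any of them at a DFT level; bond orders and charges are ours, at B3LYP-D3(BJ)/def2-SVP on the data set's geometries. On which member comes out below: the blind forecast that the methyl member would have the lower barrier holds: the barrier in electronic energy at B3LYP-D3/TZVP in the gas phase (above the separate reactants, each as the data set optimised it on its own) for the methyl member, 29.3 kcal/mol, is lower than that for the hydroxy member, 31.2 kcal/mol. As for the size of the difference, the blind forecast of 4.0 kcal/mol for the gap by which the methyl member would lie below the other, both barriers taken in electronic energy at B3LYP-D3/TZVP in the gas phase (above the separate reactants, each as the data set optimised it on its own), came out 2.1 kcal/mol too large. Written from one member to the other, the barrier in electronic energy at B3LYP-D3/TZVP in the gas phase (above the separate reactants, each as the data set optimised it on its own) of the hydroxy member lies 1.9 kcal/mol above that of the methyl member.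

Now we look at each saddle point in turn. One definition is needed for this: by bond order is meant the Wiberg bond order in the IAO basis, at B3LYP-D3(BJ)/def2-SVP on the data set's geometries. The group stands on C7. The bond we ask about at once is N3-C7, beside its companion C8-O5. The optimised structure has 1.52 Å for N3-C7 and 2.04 Å for C8-O5 at the transition state of the hydroxy member. For the other member we find 1.55 Å for N3-C7 and 2.13 Å for C8-O5 at the transition state of the methyl member. Within each member, on the two forming bonds: at the transition state of the hydroxy member, C8-O5 is less advanced than N3-C7, and at the transition state of the methyl member, N3-C7 is further along than C8-O5. On how far the pair of bonds has come, the mean share of their change in bond order that the two forming bonds have made at the transition state of the methyl member, 57%, and that at the transition state of the hydroxy member, 62%, are about the same. On how evenly the four bonds change, the synchronicity at the transition state of the hydroxy member, 0.58, is larger than that at the transition state of the methyl member, 0.52. The position of each saddle point is classified too: the transition state of the hydroxy member is late, and the transition state of the methyl member is central. On the product side of the board, the reaction energy in electronic energy at B3LYP-D3/TZVP in the gas phase (between the molecules of the two sides, each as the data set optimised it on its own) for the methyl member, 5.7 kcal/mol, is lower than that for the hydroxy member, 11.9 kcal/mol.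

That leaves the bond remote from the varied group. Side by side, C8-O5 at the transition state of the methyl member, 2.13 Å, is longer than that bond at the transition state of the hydroxy member, 2.04 Å. Does the C8-O5 distance at the transition state go along with the barrier here? In this pair the lower barrier in electronic energy at B3LYP-D3/TZVP in the gas phase goes with the longer C8-O5 distance at the transition state.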